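Nothing is taken on trust here, so start with the reactant as it stands at its own end of the path, every bond still as drawn: `[H]/[O+:9]=[C-:7]\[C:2](C)(N)[O:6]C`. C7 carries a formal negative charge and is drawn with a double bond to O9, which carries a hydrogen and a formal positive charge. C7 is also joined to C2. C2 holds four substituents: C7, a methyl group, an amino group and the methoxy oxygen O6.

Now the product, `C[O:6]/[C:7]([OH:9])=[C:2](/C)N`. O6, still bearing its methyl group, is bonded to C7. The bond list can be read off by setting the two drawings side by side. C7-O6 forms. C2-O6 breaks. C7-O9 drops to a single bond, which leaves O9 as a plain hydroxyl group, and C7-C2 rises to a double bond. The methoxy group therefore moves from one carbon to its neighbour, and the three reacting atoms C2, O6 and C7 form a three-membered ring at the transition state.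

What has to be known? How high is the barrier? Where on the path does the transition state lie? Do the bonds change in a single sweep, or does the path pause between them? And at what lengths does O6 hold its two carbons on the way across?

Two conventions must be fixed at the outset. For everything said on how much of a bond is present, bond orders are Wiberg bond orders in the IAO basis. For every height on the path, energies are given in electronic energy at B3LYP-D3(BJ)/def2-SVP in the gas phase, unless something else is named, and a barrier is counted from the minimum at the reactant end of the path.

The place to begin looking is the triangle itself, at the start of the stretch, where the distances from O6 to each carbon tell where the methoxy group stands. In the calculation, at 1% of the stretch of the path in which the bonds change the electronic energy at B3LYP-D3(BJ)/def2-SVP in the gas phase is 1.3 kcal/mol above the minimum at the reactant end of the path, with C7-O6 at 2.20 Å (bond order 0.15), C2-O6 at 1.48 Å (0.83).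

What to look at next is the middle of the stretch. The same two distances and bond orders are the ones to watch, along with the energy that goes with them. There, at 50% of that stretch the energy is 15.9 kcal/mol, with C7-O6 at 1.79 Å (bond order 0.49), C2-O6 at 1.84 Å (0.44).

A sceptic wants each bond located on its own scale as well. For the bond to be made, C7-O6 is half changed at 55% of the stretch of the path in which the bonds change. For the bond to be given up, C2-O6 is half changed at 48% of that stretch.

Does the path show any pause between these events? On the computed profile, along the path the bonds change in one stage.

Is the midpoint of the stretch already the top? As for the summit, the transition state comes at 67% of the stretch of the path in which the bonds change. Measured on the bonds themselves, judged by how far the bond changes have come, the transition state is late.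

One question remains, the height of that summit. The path's own optimised saddle point corresponds to a barrier of 17.5 kcal/mol in electronic energy above the minimum at the reactant end of the path at B3LYP-D3(BJ)/def2-SVP in the gas phase. A single model deserves a second opinion on the same geometries, and that second opinion is a barrier of 20.6 kcal/mol in electronic energy above the minimum at the reactant end of the path at ωB97M-V/def2-TZVP//B3LYP-D3(BJ)/def2-SVP in the gas phase.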